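Two bonds have to be made in `C[C:3]#[N+:7][CH2-:1].Fc1cc(F)cc(C[C:4]#[CH:8])c1>>C[C:3]1=[N:7][CH2:1][CH:8]=[C:4]1Cc1cc(F)cc(F)c1`: C3-C4 and C1-C8. No bond is drawn as broken outright, while C4-C8 and C3-N7, triple bonds on the left, stand as double bonds on the right. C3 carries a methyl group, C4 the methylene link to the difluorophenyl ring, and C8 a hydrogen. In the drawing, C1 bears a formal negative charge and N7 a formal positive one; neither charge remains in the product, which contains a five-membered ring. The step drawn here, read from left to right, is a 1,3-dipolar cycloaddition of a nitrile ylide to an alkyne.

What, then, is the barrier of this step? From which starting point is it counted, how far does the number move with that choice, and how far with the level of theory and the medium? A single saddle point stands behind every answer to these questions.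

Unless something else is named, an energy here is an electronic energy at ωB97M-V/def2-TZVP on geometries from B3LYP-D3(BJ)/def2-SVP in the gas phase and a barrier is counted from the separated molecules. On that convention, the calculation gives a 5.5 kcal/mol barrier at ωB97M-V/def2-TZVP//B3LYP-D3(BJ)/def2-SVP in the gas phase, in electronic energy, above the separated molecules. The reactant end of the path is a minimum of its own, where the two partners have already met. The same saddle point carries an 11.4 kcal/mol barrier at ωB97M-V/def2-TZVP//B3LYP-D3(BJ)/def2-SVP in the gas phase, in electronic energy, above the complex of the two partners. The two zeros can also be compared at the level of the geometries. Counted from the complex of the two partners the barrier in electronic energy at B3LYP-D3(BJ)/def2-SVP in the gas phase is 7.2 kcal/mol higher than counted from the separated molecules. The depth of the complex is no sharp number here: in a double-zeta basis close partners borrow each other's basis functions, and that lowers both the complex and the transition state by a few kcal/mol against the separated molecules.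

The next question concerns the level of theory, with the geometries held fixed. Side by side, the barrier in electronic energy above the separated molecules in the gas phase, always with the saddle point and the minima on both sides as optimised at B3LYP-D3(BJ)/def2-SVP, comes to 2.9 kcal/mol at B3LYP-D3(BJ)/def2-SVP, 9.8 kcal/mol at B3LYP/6-31G(d), 4.8 kcal/mol at ωB97X-D/def2-SVP and 5.5 kcal/mol at ωB97M-V/def2-TZVP. Measured against the level of the geometries, from B3LYP-D3(BJ)/def2-SVP to B3LYP/6-31G(d)//B3LYP-D3(BJ)/def2-SVP the barrier, counted from the separated molecules, rises by 6.9 kcal/mol; both barriers are in electronic energy in the gas phase. In the same comparison, from B3LYP-D3(BJ)/def2-SVP to ωB97X-D/def2-SVP//B3LYP-D3(BJ)/def2-SVP the barrier, counted from the separated molecules, rises by 1.9 kcal/mol; both barriers are in electronic energy in the gas phase.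

The medium comes last, with two continuum models for each of two solvents. In the calculation, the barrier, counted from the separated molecules, rises by 1.3 kcal/mol on the way from the gas phase into a conductor-like polarizable continuum model of toluene, at B3LYP-D3(BJ)/def2-SVP, in electronic energy, and the barrier, counted from the separated molecules, rises by 2.0 kcal/mol on the way from the gas phase into the SMD (solvation model based on density) continuum model of toluene, at B3LYP-D3(BJ)/def2-SVP, in electronic energy. For the second solvent, the barrier, counted from the separated molecules, rises by 2.4 kcal/mol on the way from the gas phase into a conductor-like polarizable continuum model of acetonitrile, at B3LYP-D3(BJ)/def2-SVP, in electronic energy, and the barrier, counted from the separated molecules, rises by 2.7 kcal/mol on the way from the gas phase into the SMD (solvation model based on density) continuum model of acetonitrile, at B3LYP-D3(BJ)/def2-SVP, in electronic energy.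

It remains to ask where the step leads. The step shows a reaction energy of -87.6 kcal/mol at B3LYP-D3(BJ)/def2-SVP in the gas phase, in electronic energy, between the minima at the two ends of the path. The calculation finds a reaction energy of -92.1 kcal/mol at ωB97M-V/def2-TZVP//B3LYP-D3(BJ)/def2-SVP in the gas phase, in electronic energy, between the minima at the two ends of the path.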